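Which bonds have to be made and which have to change in this step, and what barrier does the calculation give for it: `COC(=O)[C:9]#[N+:1][S-:8].COC(=O)[C:7]#[C:4]c1ccccc1>>COC(=O)[c:9]1[n:1][s:8][c:7](C(=O)OC)[c:4]1-c1ccccc1`?

The step drawn here, read from left to right, is a 1,3-dipolar cycloaddition of a nitrile sulfide to an alkyne.

Two bonds have to be made, C9-C4 and S8-C7. Two others, C9-N1 and C4-C7, are drawn as triple bonds on the left and as ring bonds of the product on the right, and they stay in place as bonds.

Now the molecules. The nitrile sulfide `COC(=O)[C:9]#[N+:1][S-:8]` has a chain of three atoms, C9, N1 and S8. N1 sits in the middle and carries the formal positive charge, and S8 is the end of the chain and carries the formal negative charge. C9, at the other end, bears a methyl ester group through its carbonyl carbon. The alkyne `COC(=O)[C:7]#[C:4]c1ccccc1` has C7 and C4 as its two triple-bonded carbons. C7 bears a second methyl ester group, and C4 bears a phenyl group.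

The new bond C9-C4 joins the carbon with the first ester group to the alkyne carbon with the phenyl group. The new bond S8-C7 joins the sulfur end of the chain to the alkyne carbon with the second ester group.

What is new in the product `COC(=O)[c:9]1[n:1][s:8][c:7](C(=O)OC)[c:4]1-c1ccccc1` is a five-membered ring of C9, N1, S8, C7 and C4, and the molecule carries no formal charge. C4, with its phenyl group, now stands between the two ester-bearing carbons, and S8 is bonded to both N1 and C7.

The geometries come from B3LYP-D3(BJ)/def2-SVP; the barriers, electronic energies in the gas phase, count from the separated molecules. At B3LYP-D3(BJ)/def2-SVP this step's barrier is 3.9 kcal/mol, at ωB97M-V/def2-TZVP 6.7 kcal/mol: a move by +2.8 kcal/mol. The 298 steps of its class computed alike show +3.9 kcal/mol in the median for that change, eight of ten between +3.2 kcal/mol and +5.3 kcal/mol: this step lies under the lower end of that span. For a next step of this class computed alike: add the class's median to the barrier at B3LYP-D3(BJ)/def2-SVP and allow for 1.4 kcal/mol: so near the sum came to the barrier at ωB97M-V/def2-TZVP in eight of ten or more of these steps. This step's own sum, 7.8 kcal/mol, misses its barrier at ωB97M-V/def2-TZVP by 1.1 kcal/mol: within the allowance.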